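The reaction `CC(C)(C)[C@H:7](C)[c:1]1[n:8][o:6][c:9](=O)[o:5]1>>CC(C)(C)[C@H:7](C)[N:8]=[C:1]=[O:5].O=[C:9]=[O:6]` has a tert-butyl group, a methyl group and a hydrogen on the stereocentre C7, and C7 is joined through C7-C1 to a ring. As drawn, from left to right, this step is a loss of carbon dioxide from a dioxazolone to an isocyanate (the Lossen type).

The reactant `C[C@H:7]([c:1]1[n:8][o:6][c:9](=O)[o:5]1)C(C)(C)C` is a single molecule. Its ring has five atoms. Reading round from C1, they are N8, O6, C9 and O5, and C9 carries a carbonyl oxygen outside the ring.

The product side has two molecules: the isocyanate `C[C@H:7]([N:8]=[C:1]=[O:5])C(C)(C)C` and carbon dioxide `O=[C:9]=[O:6]`. One bond is new, C7-N8, and it joins the stereocentre to a nitrogen where the reactant has a carbon. In the drawing, N8 stands at C7 in the position of C1 in the reactant. Three bonds are gone: C7-C1, N8-O6 and C9-O5. C1-O5 rises to a double bond, with C1 as the central carbon of the isocyanate and O5 as its terminal oxygen. O6-C9 also rises to a double bond, and C9 is the carbon of carbon dioxide, with O6 and the former carbonyl oxygen as its two oxygens.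

Energies, geometries and harmonic frequencies alike come from B3LYP-D3(BJ)/def2-SVP, gas phase; throughout this class one molecule becomes two; a reaction energy here is the product side's energy less the reactant side's, taken between the separate, relaxed molecules of the two sides; each species counts as an ideal gas at 1 atm, 298.15 K. In electronic energy the reaction energy is -40.8 kcal/mol, in free energy -55.6 kcal/mol: this step's correction comes to -14.8 kcal/mol. -13.4 kcal/mol is the entropy term by itself: splitting one molecule into two trades vibration for translation and rotation; zero-point energy and thermal enthalpy make up the other -1.4 kcal/mol of the correction. Over all 8,144 computed steps in which one molecule becomes two, whatever their class, none larger than 24 non-hydrogen atoms, around a median of -15.1 kcal/mol, four in five of the corrections lie from -17.1 kcal/mol to -13.3 kcal/mol; for a step whose class is not counted, that gives: electronic reaction energy less 15.1 kcal/mol, margin 2.0 kcal/mol. The margin is too narrow for some kinds of splitting, though, which take off about 18 kcal/mol. In this class by itself 256 steps are counted: a median correction of -14.1 kcal/mol, with four in five from -14.6 kcal/mol to -13.7 kcal/mol; this step's own correction lies under that range. The finer rule puts the reaction energy in free energy of a further step of the class at its electronic reaction energy less 14.1 kcal/mol, margin 0.5 kcal/mol (how far that range reaches from its median); the two margins come from how far the corrections scatter; the error of the level itself is in neither. Worked on this step, the rule by the count of molecules gives -55.9 kcal/mol; computed: -55.6 kcal/mol; 0.3 kcal/mol apart, inside the count's margin of 2.0 kcal/mol. The class's rule, worked likewise: -40.8 kcal/mol less 14.1 kcal/mol gives -54.9 kcal/mol, 0.7 kcal/mol from the computed -55.6 kcal/mol, outside the class's margin of 0.5 kcal/mol; here the coarser rule comes nearer.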